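`[Rh+2:6]<-1<-2<-3<-4([O:5]C(C)=[O:4])(<-[n:3]5c(-c6cscc6)c[nH]c(=O)c5-c5cc(c(OC)c([cH:1]5)OC)OC)<-[c-]5([c]1(C)[c]2(C)[c]4(C)[c]53C)C`

A: The organic partner is a pyrazinone carrying a thienyl group and a trimethoxyphenyl ring, and it sits on rhodium through its ring nitrogen, N3.

B: The aryl ring joins the pyrazinone at the carbon next to N3, and C1 lies ortho to that joint, beside a methoxy group. Here is the step: `[Rh+2:6]<-1<-2<-3<-4([O:5]C(C)=[O:4])(<-[n:3]5c(-c6cscc6)c[nH]c(=O)c5-c5cc(c(OC)c([cH:1]5)OC)OC)<-[c-]5([c]1(C)[c]2(C)[c]4(C)[c]53C)C>>[Rh+2:6]<-1<-2<-3<-4<-5(<-[c-]6(C)[c]4([c]3([c]2(C)[c]61C)C)C)([c:1]1c(-c2c(=O)[nH]cc(-c3ccsc3)[n:3]52)cc(c(c1OC)OC)OC)<-[O:5]=C([OH:4])C`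

A: The step is a metalation of an aromatic carbon by rhodium, with the proton passed to a bound carboxylate.

B: By the drawing, Rh6-C1 and H1-O4 form, and C1-H1 breaks. The new ring through Rh6, N3 and C1 has five members.

A: The energies and coordinates are those of a neural network potential, OrbMol v2.

B: In the starting complex Rh6 carries pentamethylcyclopentadienyl and acetate. Acetate reaches Rh6 through O5, and O4 is its carbonyl oxygen.

A: At the start C1 touches Rh6, a contact that is not drawn.

B: The forecaster worked blind: it saw the structures, the kind of step and a remark on the starting form, and no number. It reasoned that the cation was electrophilic enough to engage C1 side-on, and that the contact at the start had already paid part of the cost of bringing the arene to the metal. It took the pendant oxygen O4 for a good internal base that needed only a modest rotation to reach H1. It weighed the electron-rich ring against the crowding from the methoxy beside C1 and let these roughly cancel. It added a small strain penalty for flattening the rings into the metallacycle and settled on a moderate barrier. For the end it set the strong new bond and the chelate against the loss of the anionic acetate donor to weakly held acetic acid, and leaned slightly uphill. It pictured a fairly central, slightly late saddle point with the proton shared with O4.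

A: The start is the form with one arm of the carboxylate free, and the cost of reaching it from the chelate is left out.

B: OrbMol v2 was fitted to ωB97M-V/def2-TZVPD; a small network trained at that level on similar steps corrected its electronic energies.

A: The complex bears one positive charge overall, and the counterion was left out. What did the calculation give for the barrier?

B: Barriers start from the first minimum, in gas-phase electronic energy.

A: The profile has a saddle point 6.3 kcal/mol above the start and an activation barrier of 12.3 kcal/mol for the way back.

B: The barrier rests on one initial conformer.

A: For the barrier the guess was 12.0 kcal/mol, 5.7 kcal/mol too high.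

B: The end lies 6.0 kcal/mol below the start.

A: For the end minus the start the forecast stood at 1.0 kcal/mol, 7.0 kcal/mol too high.

B: Electronic energies contain no zero-point energy, and a hydrogen moves in this step.

A: Now the geometry. At the saddle point H1-O4 is 1.29 Å, after the step 0.99 Å, and at the saddle point the angle C1-H1-O4 comes to 174°.

B: Rh6-O5 is 2.08 Å before the step, 2.13 Å in the transition state and 2.20 Å after the step.

A: The angle N3-Rh6-C1 is 76° at the saddle and 78° after the step.

B: Rh6-C1 stands at 2.14 Å at the saddle point, against 2.39 Å before the step and 2.02 Å after the step.

A: On Rh6-C1 at the saddle the forecaster offered 2.20 Å, which is 0.06 Å too long.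

B: C1-H1 is 1.09 Å before the step and 1.32 Å at the transition state.

A: The guess for C1-H1 at the saddle, 1.35 Å, lay 0.03 Å too long.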